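What can be read off the drawing before any number is asked for? The reactant is `[H]/N=C(/C)[CH:2]([CH3:1])[CH:3](O)/[CH:4]=[N:6]/[H]`. C2 bears three groups: the methyl group whose carbon is C1, a methyl-substituted imine carbon, and C3. C3 carries a hydroxyl group and is joined to the imine carbon C4, which is doubly bonded to N6. H1 is one of the hydrogens on C1. Counting round from H1 through C1, C2, C3 and C4 to N6 gives six atoms, and these make up the ring at the transition state.

Which bonds have to change? N6-H1 forms. C1-H1 breaks, and C2-C3 breaks. C2-C1 rises to a double bond, C3-C4 rises to a double bond, and N6-C4 drops to a single bond. The molecule falls into two parts, `[H]/N=C(/C)C=C` and `N/C=C/O`; the untouched imine group stays with the part that holds the new C2-C1 double bond.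

What would one say with the structures alone? The forecaster reasoned that giving up a carbon-carbon single bond is costly, and it reasoned that the imine nitrogen is a weak taker of hydrogen, so the barrier should be high. It thought that conjugation of the new alkene with the spectator imine would keep the cost in check. The forecaster argued that the hydrogen is light and that the lone pair on nitrogen takes it readily, so N6-H1 should change before C2-C3. The forecaster judged the step to be endothermic, so the transition state should be late. It pictured a single stage, and no pause on the way was expected.

Two conventions have to be fixed before any of this can be tested. For the energies, barriers are counted from the minimum at the reactant end of the path; unless something else is named they are given in electronic energy, in the gas phase, at B3LYP-D3(BJ)/def2-SVP. For the bonds, by bond order is meant the Wiberg bond order in the IAO basis.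

Where do the three bonds of the ring stand in the middle of the stretch? In the calculation, at 50% of the stretch of the path in which the bonds change the electronic energy at B3LYP-D3(BJ)/def2-SVP in the gas phase is 40.0 kcal/mol above the minimum at the reactant end of the path, with N6-H1 at 1.48 Å (bond order 0.25), C1-H1 at 1.19 Å (0.67), C2-C3 at 2.21 Å (0.49). What needs to be known next is where the summit lies: the transition state comes at 57% of the stretch of the path in which the bonds change. How high is it? The path's own summit amounts to a 43.1 kcal/mol barrier in electronic energy above the minimum at the reactant end of the path at B3LYP-D3(BJ)/def2-SVP in the gas phase. A second level on the same geometry yields a 53.1 kcal/mol barrier in electronic energy above the minimum at the reactant end of the path at ωB97M-V/def2-TZVP//B3LYP-D3(BJ)/def2-SVP in the gas phase. As to the height, the blind forecast of 42.0 kcal/mol for the barrier in electronic energy above the minimum at the reactant end of the path at B3LYP-D3(BJ)/def2-SVP in the gas phase came out 1.1 kcal/mol too low, which counts as a hit. On the place of the summit among the bond changes: the blind forecast that the transition state would be late does not hold: judged by how far the bond changes have come, the transition state is central.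

Does the hydrogen move apart from the carbon-carbon bond? The marks to look at are these: N6-H1 reaches half of its change at 57% of the stretch of the path in which the bonds change, and C2-C3 reaches half of its change at 51% of that stretch. The blind forecast that N6-H1 would change before C2-C3 along the path is one that the numbers lean against: they put C2-C3 ahead, though not by enough on every measure for a firm call. Whether the path pauses anywhere is a separate matter, and here the forecast that the path would run in one stage holds: along the path the bonds change in one stage.

What remains to be asked is how the two fragments stand at the product end, with H1 on nitrogen and C2 parted from C3: at 100% of the stretch of the path in which the bonds change the electronic energy at B3LYP-D3(BJ)/def2-SVP in the gas phase is 26.5 kcal/mol above the minimum at the reactant end of the path, with N6-H1 at 1.02 Å (bond order 0.87), C1-H1 at 2.07 Å (0.04), C2-C3 at 2.65 Å (0.05).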